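`C1COC([C@@H:9]([CH2:8][CH:5]=[CH2:2])[CH:6]=[CH2:7])O1>>C1COC(/[CH:9]=[CH:6]\[CH2:7][CH2:2][CH:5]=[CH2:8])O1`

`c1ccc(O[C@@H:9]([CH2:8][CH:5]=[CH2:2])[CH:6]=[CH2:7])cc1>>c1ccc(O/[CH:9]=[CH:6]\[CH2:7][CH2:2][CH:5]=[CH2:8])cc1`

The pair shown is made of two reactions of a single class: from left to right as drawn, a Cope rearrangement each time.

The single change between the two structures is the group on C9. The 1,3-dioxolan-2-yl member carries a five-membered ring with two oxygen atoms, bonded to C9 through the ring carbon that lies between those oxygens. The phenoxy member carries an oxygen atom bonded to C9 and to a benzene ring. On the left-hand side of each reaction, C9 is bonded to the group, to C8 and to C6. C8 is joined to C5, which has a double bond to the terminal carbon C2, and C6 has a double bond to the terminal carbon C7. The right-hand side of each reaction is an open chain that runs from C9 through C6, C7, C2 and C5 to C8, with the group on C9 at one end. The bond changes are the same for both members. C2-C7 is the new bond, joining the two terminal carbons of the left-hand side, and C8-C9 breaks. C5-C8 rises to a double bond, and C9-C6 rises to a double bond. C2-C5 drops to a single bond, and C6-C7 drops to a single bond. On both sides the group sits directly on C9, one of the atoms whose bonds change.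

Neither the kind of energy nor the level changes: each number is an electronic reaction energy at B3LYP-D3(BJ)/def2-SVP; a difference of 1.0 kcal/mol or less is too close to call; above that, the lower reaction energy is the more negative or less positive one; the structures of reactants and products were optimised once, in the gas phase, and both media use them; both reaction energies are defined alike: the difference between the reactant and the product, each at its lowest located minimum, with the left-hand side subtracted.

The 1,3-dioxolan-2-yl member's reaction energy in the gas phase amounts to 2.8 kcal/mol, the phenoxy member's to -3.9 kcal/mol; the difference comes to 6.7 kcal/mol, and the lower value belongs to the phenoxy member.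

The 1,3-dioxolan-2-yl member has a reaction energy of 2.1 kcal/mol in a conductor-like polarizable continuum model of toluene, the phenoxy member one of -3.5 kcal/mol: the phenoxy member is lower in reaction energy by 5.6 kcal/mol.

On paper, the phenoxy member's reaction forwards and the 1,3-dioxolan-2-yl member's backwards add up to an exchange, whose energy is the phenoxy member's reaction energy less the 1,3-dioxolan-2-yl member's.

The shifts from the gas phase to the conductor-like model of toluene are -0.7 kcal/mol (the 1,3-dioxolan-2-yl member) and +0.4 kcal/mol (the phenoxy member); with its sign, the difference is -6.7 kcal/mol before and -5.6 kcal/mol after the change, 1.1 kcal/mol apart.

In this class, where 218 pairs of 172 reactions are counted, a pair's difference changes by a median of 0.2 kcal/mol, against 0.1 kcal/mol for a reaction energy alone, both as sizes; in eight pairs out of ten the change is 0.4 kcal/mol or less; ranking is possible in the gas phase for 157 pairs: in the conductor-like model of toluene the ranking comes out the same in 153, opposite in none, too close to call in 4; this pair was itself counted.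

For one more pair from the class, estimate the difference in the conductor-like model of toluene by the one in the gas phase; eight times out of ten the two lie within 0.4 kcal/mol; of the 157 ranked pairs the ranking survives in 153; single reaction energies are shifted no more than differences in this class: 0.1 kcal/mol against 0.2 kcal/mol in the median; whether the continuum model is right in itself, these counts do not say.

For this pair the rule is off by 1.1 kcal/mol, a miss outside the 0.4 kcal/mol that covers eight pairs in ten; the ranking is the same both times: the phenoxy member lies lower in the gas phase and in the conductor-like model of toluene.

How often such an estimate holds was counted on some computed cases of the class; for further cases it may hold less often.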